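We start at the reactant end of the path, with the two partners side by side on the board. The reaction as drawn is `FC(F)(F)[C:4]#[N+:3][O-:1].COc1ccc(C[C:7]#[CH:5])cc1>>COc1ccc(C[c:7]2[c:4](C(F)(F)F)[n:3][o:1][cH:5]2)cc1`. As drawn, from left to right, this step is a 1,3-dipolar cycloaddition of a nitrile oxide to an alkyne.

Let us read the left side slowly. In `FC(F)(F)[C:4]#[N+:3][O-:1]`, C4 carries the trifluoromethyl group and is triply bonded to N3. N3 carries O1, and the drawing puts a positive formal charge on N3 and a negative one on O1. In `COc1ccc(C[C:7]#[CH:5])cc1`, C5 is the terminal carbon and holds the hydrogen. C5 is triply bonded to C7, and C7 carries the methylene group that links it to the benzene ring with the methoxy group at the opposite ring position.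

Now the right side. Two bonds form, C4-C7 and O1-C5, and each joins an end of one partner to an end of the other. The product carries a five-membered ring holding O1, N3, C4, C7 and C5. In that ring C4 keeps the trifluoromethyl group, C7 keeps the methylene link and C5 keeps its hydrogen. The formal charges on N3 and O1 are gone from the drawing.

Two conventions come next. Energies are given in electronic energy at B3LYP-D3(BJ)/def2-SVP in the gas phase, unless something else is named, and a barrier is counted from the complex of the two partners. Also, by bond order is meant the Wiberg bond order in the IAO basis, by charge the IAO charge.

We can now walk along the path, keeping our eyes on the pairs of atoms that become bonded. How far apart do C4 and C7 stand, and O1 and C5, at the opening of the stretch in which these bonds change? At 1% of the stretch of the path in which the bonds change the electronic energy at B3LYP-D3(BJ)/def2-SVP in the gas phase is 10.9 kcal/mol above the complex of the two partners, with C4-C7 at 2.55 Å (bond order 0.07), O1-C5 at 2.54 Å (0.06).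

Where does the transition state lie? The transition state lies at 25% of the stretch of the path in which the bonds change.

And how high does it stand? In the calculation the climb is a barrier in electronic energy above the complex of the two partners at B3LYP-D3(BJ)/def2-SVP in the gas phase that comes to 16.0 kcal/mol. Beside it stands a barrier in electronic energy above the complex of the two partners at ωB97M-V/def2-TZVP//B3LYP-D3(BJ)/def2-SVP in the gas phase that comes to 18.7 kcal/mol.

How far have the bond changes come at the transition state? Judged by how far the bond changes have come at the transition state, 20% on average (under 40% early, over 60% late), the transition state is early; the per cent of the stretch says where it lies on the way, which is another measure. The path runs in one stage.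

We go on along the path with the same two bonds in view. What do C4-C7 and O1-C5 look like once the transition state lies behind us? At 50% of the stretch of the path in which the bonds change the electronic energy at B3LYP-D3(BJ)/def2-SVP in the gas phase is 3.6 kcal/mol above the complex of the two partners, with C4-C7 at 1.94 Å (bond order 0.67), O1-C5 at 2.06 Å (0.53).

The point at 50% of that stretch is not the path's end: its energy stands 82.7 kcal/mol above the minimum at the product end of the path. The calculation gives a reaction energy in electronic energy between the minima at the two ends of the path at B3LYP-D3(BJ)/def2-SVP in the gas phase that comes to -79.1 kcal/mol.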